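Which groups sit on or next to the reacting atoms? In `C[N+:6](C)([C@@H:4](CCCC#N)[CH3:8])[O-:5]`, O5 is bonded to N6, with a negative formal charge on O5 and a positive one on N6. N6 also bears two methyl groups and is bonded to C4. C4 bears the methyl carbon C8, which holds H8, and a chain of three methylene carbons that ends in a cyano group.

What is changed? The partner `C[N+:6](C)([C@@H:4](CCC(F)F)[CH3:8])[O-:5]` has the same reacting atoms, and its chain on C4 is two methylene carbons that end in a difluoromethyl group. The changed group stands at the end of the chain, on no reacting atom and on no atom next to one.

What happens to these atoms? The step is drawn as `C[N+:6](C)([C@@H:4](CCCC#N)[CH3:8])[O-:5]>>N#CCCC[CH:4]=[CH2:8].C[N:6](C)[OH:5]`. H8-O5 forms, H8-C8 breaks, C4-N6 breaks, and C8-C4 rises to a double bond.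

What would the change do to the barrier? The forecaster reasoned that neither tail could conjugate with the forming double bond, so any direct electronic effect should be very small. It argued that an inductive pull should destabilize the charged reactant slightly more than the transition state. That pull would favour the difluoromethyl member marginally, with its group closer to C4. The forecaster thought that the cyano tail might fold back onto the charged nitrogen-oxide group and give a slightly deeper reactant minimum. The forecaster expected the two barriers to be about the same, with the difluoromethyl member very slightly lower.

What follows is electronic energy at ωB97M-V/def2-TZVP on geometries from B3LYP-D3(BJ)/def2-SVP in the gas phase, with each barrier counted from the reactant at its lowest located minimum, wherever nothing else is named. The blind forecast that the two barriers would come out about the same does not hold: the barrier in electronic energy above the reactant at its lowest located minimum at ωB97M-V/def2-TZVP//B3LYP-D3(BJ)/def2-SVP in the gas phase for the difluoromethyl member, 28.4 kcal/mol, is higher than that for the cyanomethyl member, 26.6 kcal/mol. The size of the gap is the next matter. The blind forecast of 0.5 kcal/mol for the gap between the two barriers in electronic energy above the reactant at its lowest located minimum at ωB97M-V/def2-TZVP//B3LYP-D3(BJ)/def2-SVP in the gas phase came out 1.3 kcal/mol too small. In the calculation, the barrier in electronic energy above the reactant at its lowest located minimum at ωB97M-V/def2-TZVP//B3LYP-D3(BJ)/def2-SVP in the gas phase of the difluoromethyl member lies 1.8 kcal/mol above that of the cyanomethyl member.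

What do the bonds do at each transition state? For these, bond orders are Wiberg bond orders in the IAO basis, at B3LYP-D3(BJ)/def2-SVP. The tail hangs on C4, where C4-N6 breaks; then come the bonds of H8. The two members are about the same in the mean share of their change in bond order that the three forming and breaking bonds have made, the share of its change in bond order that H8-O5 has made, the share of its change in bond order that H8-C8 has made, the share of its change in bond order that C4-N6 has made and the synchronicity, all at the transition state. For H8 itself, at the transition state of the cyanomethyl member, H8-C8 and H8-O5 are about equally far along. H8-C8 and H8-O5 are about equally far along at the transition state of the difluoromethyl member. The transition state is central in both members.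

Where does the step end? It ends at a terminal alkene and a hydroxylamine, and the reaction energy in electronic energy between the separate, relaxed molecules of the two sides at ωB97M-V/def2-TZVP//B3LYP-D3(BJ)/def2-SVP in the gas phase for the cyanomethyl member, 7.9 kcal/mol, and that for the difluoromethyl member, 8.5 kcal/mol, are about the same.

One comparison of the barriers remains: the barrier in electronic energy above the reactant at its lowest located minimum at B3LYP-D3(BJ)/def2-SVP in the gas phase for the difluoromethyl member, 20.5 kcal/mol, is higher than that for the cyanomethyl member, 17.4 kcal/mol.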